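`[H]/N=[CH:1]/[CH3:4].C=C[N:5]=[CH2:9]`

Six reacting atoms, C1, H1, N5, C9, H4 and C4, make up the ring in which the bonds change at the saddle point of the step `[H]/N=[CH:1]/[CH3:4].C=C[N:5]=[CH2:9]>>N=[C:1]=[CH2:4].C=C[NH:5][CH3:9]`. A carbon-hydrogen bond forms, a hydrogen-nitrogen bond forms, two carbon-hydrogen bonds break, a carbon-carbon single bond becomes a double bond and a carbon-nitrogen double bond becomes a single bond: this step and the other members of its class, steps that start from two molecules, taken from a public data set and computed anew, share this pattern of bonds. Membership goes by the changing bonds and by which of them share an atom, not by what else the molecules bear; the largest member has 9 non-hydrogen atoms. The molecule `[H]/N=[CH:1]/[CH3:4]` is an imine with a two-carbon skeleton. Its carbon C1 is doubly bonded to an unlabelled nitrogen that carries one hydrogen, and C1 also bears H1 and the methyl carbon C4, one of whose three hydrogens is H4. The molecule `C=C[N:5]=[CH2:9]` is an imine too, with four heavy atoms in a chain: a vinyl group stands on N5, and N5 is doubly bonded to C9, a methylene end with two hydrogens. N5 bears no hydrogen as drawn. Two hydrogens change partners in this step. C1-H1 breaks, and H1-N5 forms on the nitrogen of the vinyl imine. C4-H4 breaks, and H4-C9 forms on the methylene end. C4-C1 rises to a double bond, and C9-N5 drops to a single bond. The product `[CH2:4]=[C:1]=N` is a ketenimine, in which C1 is doubly bonded to its nitrogen and to C4, a methylene end with two hydrogens. The product `C=C[NH:5][CH3:9]` is a secondary amine, in which N5 bears the former H1, the vinyl group and C9, and C9 is a methyl carbon holding the former H4. Measured from the separated molecules, the two barriers share one level, B3LYP-D3(BJ)/def2-SVP, which also gave geometries and harmonic frequencies; each gas counts as ideal, 1 atm, 298.15 K; in this class two molecules meet at the saddle point. A free energy of activation holds more than the electronic barrier: the changes in zero-point energy and thermal enthalpy, and the entropy change times minus the temperature. The electronic barrier of this step, 51.2 kcal/mol, becomes 60.2 kcal/mol in free energy: the correction amounts to +9.0 kcal/mol. Taken alone the entropy term amounts to +12.6 kcal/mol; joining two freely moving molecules into one unit at the saddle point trades translation and rotation for vibration. 43 of this class's steps give a median correction of +8.6 kcal/mol; their middle four fifths span +7.4 kcal/mol to +9.4 kcal/mol; the step told here lies inside that range. An estimate for a further step of the class: its electronic barrier and 8.6 kcal/mol on top, give or take 1.2 kcal/mol; at least four counted steps in five bear that out. This step's own sum, 59.8 kcal/mol, misses the computed 60.2 kcal/mol by 0.4 kcal/mol: inside the margin. B3LYP-D3(BJ)/def2-SVP puts this step's electronic barrier too low: on the same geometries ωB97M-V/def2-TZVP gives 63.8 kcal/mol.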